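Student: What happens when these two molecules meet in `COC(=O)[C:8]#[N+:9][N-:7]C.CC(=O)OC[C:2]#[C:3]C>>COC(=O)[c:8]1[n:9][n:7](C)[c:2](COC(C)=O)[c:3]1C`, how high is the barrier, and how does the transition state look?

Tutor: The forecaster reasoned from the two ends of the dipole: the ester group on C8 should pull electron density away from that carbon, and N7 with its methyl group should bear most of the negative charge. That would make C8 the electrophilic end and N7 the nucleophilic end.

Let us pause on what is drawn. As drawn, from left to right, this step is a 1,3-dipolar cycloaddition of a nitrile imine to an alkyne. Partner A is `C[N-:7][N+:9]#[C:8]C(=O)OC`, which bears N7, C8 and N9, and partner B is `C[C:3]#[C:2]COC(C)=O`, which bears C2 and C3. In the drawing, C8 is triple-bonded to N9, and N9 carries a formal positive charge while N7 carries a formal negative charge. C2 and C3 are the two ends of the triple bond in partner B. C2 bears the acetoxymethyl arm and C3 bears a methyl group. Two bonds form, C8-C3 and N7-C2, and a ring of five atoms closes from C8, N9, N7, C2 and C3.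

Back to the forecast. The forecaster expected the oxygen of the arm on C2 to withdraw electron density by induction and so leave C3 the richer carbon, a ranking that is probably mistaken, as such a pull usually polarises the triple bond towards C2. The forecaster reasoned that the two ends of the dipole differ in character, so the two new bonds should not form in step. It expected the carbon-carbon contact at the saddle point to be the shorter one and the nitrogen-carbon contact the longer one. The forecaster argued that the finished ring would make the step strongly downhill, and it expected an early transition state with both distances still far from their ring values. For the barrier, the forecaster reasoned that the triple bond has no conjugation to activate it and that both its ends carry substituents, so the climb from the complex should be noticeable yet within reach at room temperature.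

Now to the calculation, one item at a time, beginning with the two distances. The path closes on a C8-C3 distance of 1.42 Å at the product end of the path, and it passes through a C8-C3 distance of 2.31 Å at the transition state. The forecast of 2.20 Å for C8-C3 came out 0.11 Å too short, which counts as a hit. On the nitrogen side the path has an N7-C2 distance of 1.38 Å at the product end of the path and an N7-C2 distance of 2.46 Å at the transition state. The forecast of 2.50 Å for N7-C2 came out 0.04 Å too long, which counts as a hit.

How far have the bonds come at that point? We need a measure for this. Charges are IAO charges and bond orders are Wiberg bond orders in the IAO basis, at B3LYP-D3(BJ)/def2-SVP. The optimised structure has C8-C3 with a bond order of 0.23 at the transition state and N7-C2 with a bond order of 0.16. It also has N9-N7 with a bond order of 1.53, C8-N9 with a bond order of 1.98 and C3-C2 with a bond order of 2.55. C8-C3 has covered 18% of the way to its product bond order, and N7-C2 has covered 13% of the way to its product bond order. On average the two forming bonds stand at 16% of their change in bond order. The structure also carries a synchronicity of 0.86 at the transition state. Along the path the bonds change in one stage. The blind forecast that the transition state would be early holds: the saddle point is early.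

Energies come next, and here the level is M06-2X/def2-TZVP//B3LYP-D3(BJ)/def2-SVP in the gas phase, energies are told in free energy (low modes after Grimme, 1 atm) and a barrier is measured from the complex of the two partners, save where something else is named. Look at the orbitals of the two partners. Partner A has the HOMO of partner A at -6.5 eV at B3LYP-D3(BJ)/def2-SVP and the LUMO of partner A at -1.3 eV at B3LYP-D3(BJ)/def2-SVP. Partner B has the HOMO of partner B at -7.1 eV at B3LYP-D3(BJ)/def2-SVP and the LUMO of partner B at 0.2 eV at B3LYP-D3(BJ)/def2-SVP. Set across each other, the gap from the HOMO of partner A to the LUMO of partner B at B3LYP-D3(BJ)/def2-SVP, 6.8 eV, is larger than the gap from the HOMO of partner B to the LUMO of partner A at B3LYP-D3(BJ)/def2-SVP, 5.8 eV.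

What does it cost to bend the two partners into shape? The electronic distortion energy of partner B at B3LYP-D3(BJ)/def2-SVP in the gas phase, 6.7 kcal/mol, is smaller than that of partner A, 12.0 kcal/mol. Against that cost stands an electronic interaction energy of -14.9 kcal/mol between the two distorted partners at the transition state at B3LYP-D3(BJ)/def2-SVP in the gas phase. The 12.0 kcal/mol of electronic energy to distort partner A, the 6.7 kcal/mol of electronic energy to distort partner B and the electronic interaction energy of -14.9 kcal/mol between them add up to the barrier of 3.8 kcal/mol in electronic energy above the separated molecules at B3LYP-D3(BJ)/def2-SVP in the gas phase.

From one end of the path to the other, the calculation gives a reaction energy of -99.9 kcal/mol at M06-2X/def2-TZVP//B3LYP-D3(BJ)/def2-SVP in the gas phase, in free energy (low modes after Grimme, 1 atm), between the minima at the two ends of the path. That leaves the question you asked about the climb itself, and for it the calculation gives a 16.3 kcal/mol barrier at M06-2X/def2-TZVP//B3LYP-D3(BJ)/def2-SVP in the gas phase, in free energy (low modes after Grimme, 1 atm), above the complex of the two partners. The blind forecast of 21.0 kcal/mol for the barrier in free energy (low modes after Grimme, 1 atm) above the complex of the two partners at M06-2X/def2-TZVP//B3LYP-D3(BJ)/def2-SVP in the gas phase came out 4.7 kcal/mol too high.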